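Before any number, what do the structures themselves say? The reaction as drawn is `C[C:5](Br)=[CH2:4].Fc1c(F)c(F)c([C:10](=[O:3])[O:9][OH:7])c(F)c1F>>C[C@@:5]1(Br)[CH2:4][O:7]1.Fc1c(F)c(F)c([C:10]([OH:3])=[O:9])c(F)c1F`. The alkene `[CH2:4]=[C:5](C)Br` carries a methyl group and a bromine on C5, and C4 is its methylene end. The peroxyacid `[O:3]=[C:10]([O:9][OH:7])c1c(F)c(F)c(F)c(F)c1F` ends in O7, which bears H7 and is bonded to O9, and O9 and the carbonyl oxygen O3 both sit on C10. C4-O7 and C5-O7 form, H7-O3 forms, O7-H7 breaks and O7-O9 breaks. The one change is the group on C10: pentafluorophenyl here, 4-chlorophenyl in `[O:3]=[C:10]([O:9][OH:7])c1ccc(Cl)cc1`. That group sits next to O3 and O9, where H7 arrives and O7 departs.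

What could be foreseen from this alone? The forecaster pictured the alkene feeding electron density into the breaking oxygen-oxygen bond. Five fluorines should pull electron density from the peroxide oxygen more strongly than one para chlorine, and they should also ease the departure of the acid fragment. The forecaster concluded that the pentafluorophenyl member would have the lower barrier. The forecaster reasoned that the ring stands several bonds from the reacting oxygen, and it expected a gap of limited size.

Energies are given in electronic energy at ωB97M-V/def2-TZVP//B3LYP-D3(BJ)/def2-SVP in the gas phase and a barrier is counted from the separated molecules, unless something else is named. On the two barriers, the blind forecast that the pentafluorophenyl member would have the lower barrier holds: the barrier in electronic energy above the separated molecules at ωB97M-V/def2-TZVP//B3LYP-D3(BJ)/def2-SVP in the gas phase for the pentafluorophenyl member, 22.8 kcal/mol, is lower than that for the 4-chlorophenyl member, 25.1 kcal/mol. The blind forecast of 2.5 kcal/mol for the gap by which the pentafluorophenyl member would lie below the other, both barriers taken in electronic energy above the separated molecules at ωB97M-V/def2-TZVP//B3LYP-D3(BJ)/def2-SVP in the gas phase, came out 0.2 kcal/mol too large, which counts as a hit. Read from one member to the other, the barrier in electronic energy above the separated molecules at ωB97M-V/def2-TZVP//B3LYP-D3(BJ)/def2-SVP in the gas phase of the pentafluorophenyl member lies 2.3 kcal/mol below that of the 4-chlorophenyl member.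

Does anything at the transition state set the members apart? Each bond has to be inspected before anything can be claimed. By bond order is meant the Wiberg bond order in the IAO basis, by charge the IAO charge, at B3LYP-D3(BJ)/def2-SVP. The bond to inspect next is O7-O9, at O9 beside C10. At the transition state of the pentafluorophenyl member, H7-O3 is less advanced than O7-O9, and at the transition state of the pentafluorophenyl member, O7-H7 is less advanced than O7-O9. At the transition state of the 4-chlorophenyl member, O7-O9 is further along than H7-O3, and O7-O9 is further along than O7-H7 at the transition state of the 4-chlorophenyl member.

And the two new bonds to the alkene carbons? At the transition state of the pentafluorophenyl member, C5-O7 is less advanced than C4-O7, and at the transition state of the 4-chlorophenyl member, C5-O7 is less advanced than C4-O7. How do the members compare overall? The transition state is early in both members, and the two members are about the same in the share of its change in bond order that C4-O7 has made, the share of its change in bond order that C5-O7 has made, the share of its change in bond order that H7-O3 has made, the share of its change in bond order that O7-H7 has made, the share of its change in bond order that O7-O9 has made, the charge on C4, the charge on C5, the charge on O7 and the charge on H7, all at the transition state.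

Two atoms remain to be checked, O3 and O9, the neighbours of C10. The calculation has -0.32 e on O9 at the transition state of the pentafluorophenyl member and -0.34 e on O9 at the transition state of the 4-chlorophenyl member. For the other oxygen, the charge on O3 at the transition state of the 4-chlorophenyl member, -0.52 e, is more negative than that at the transition state of the pentafluorophenyl member, -0.49 e.

Where does the step end? The reaction energy in electronic energy between the separate, relaxed molecules of the two sides at ωB97M-V/def2-TZVP//B3LYP-D3(BJ)/def2-SVP in the gas phase for the 4-chlorophenyl member, -50.9 kcal/mol, and that for the pentafluorophenyl member, -51.4 kcal/mol, are about the same. And does the difference depend on the level used for the geometries? The barrier in electronic energy above the separated molecules at B3LYP-D3(BJ)/def2-SVP in the gas phase for the 4-chlorophenyl member, 13.9 kcal/mol, is higher than that for the pentafluorophenyl member, 11.9 kcal/mol.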